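`CC(C)(c1ccccc1)[C:5]#[CH:7].C[S:6][OH:2]`

C7-H2, C5-S6 and O2-H2 are the three bonds to settle in `CC(C)(c1ccccc1)[C:5]#[CH:7].C[S:6][OH:2]>>CC(C)(c1ccccc1)[C:5](=[CH2:7])[S@@:6](C)=[O:2]`. As drawn, from left to right, this step is a syn addition of a sulfenic acid to an alkyne over five centres, giving the vinyl sulfoxide. On the left stands the alkyne `[CH:7]#[C:5]C(C)(C)c1ccccc1`, a terminal one: C7 is the end carbon and carries a single hydrogen, and C5 is the inner carbon, joined to a carbon that bears two methyl groups and a phenyl ring. Its partner is the sulfenic acid `C[S:6][OH:2]`, in which S6 carries a methyl group and O2, and O2 carries H2. On the right stands one molecule, the vinyl sulfoxide `[CH2:7]=[C:5]([S@@:6](C)=[O:2])C(C)(C)c1ccccc1`. Two bonds are new on the product side: C7-H2 forms, and C5-S6 forms. One is gone: O2-H2 breaks, and H2 passes from O2 to C7. C7-C5, a triple bond in the alkyne, is drawn as a double bond in the product. C7 ends as a methylene end with two hydrogens, the original one and the former H2. C5 carries no hydrogen; its three neighbours are C7, S6 and the carbon with the methyl groups and the phenyl ring. S6 has three neighbours as well: C5, the methyl group and O2, which is drawn with a double bond to sulfur, and the drawing gives S6 a defined configuration. Reaction energies are differences between the separate, relaxed molecules of the two sides; the geometries come from B3LYP-D3(BJ)/def2-SVP and stay the same at both levels; the energies are electronic, in the gas phase. At B3LYP/def2-SVP this step's reaction energy is -16.3 kcal/mol; at B3LYP-D3(BJ)/def2-SVP it is -27.4 kcal/mol; the shift is -11.1 kcal/mol. Among the 339 steps counted for this class, the same change of level shifts the reaction energy by -6.9 kcal/mol in the median, by -9.5 kcal/mol to -5.3 kcal/mol in eight of ten; this step is among those counted and lies under that span. For a further step of this class, the class's rule gives that step's reaction energy at B3LYP-D3(BJ)/def2-SVP as the one at B3LYP/def2-SVP less 6.9 kcal/mol, give or take 2.6 kcal/mol (how far that span reaches from its median); it is the shift's spread that the margin measures: how near either level comes to the true value is another matter. Worked on this step, -16.3 kcal/mol less 6.9 kcal/mol makes -23.2 kcal/mol, where B3LYP-D3(BJ)/def2-SVP gives -27.4 kcal/mol; the difference, 4.2 kcal/mol, is outside the margin; if the 6.9 kcal/mol is left out, the gap comes to 11.1 kcal/mol.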